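`Cl[c:9]1o[cH:1][cH:8][cH:7]1.O=C[C:5](F)=[CH2:2]`

Two bonds have to be made: C9-C5 forms and C1-C2 forms. They join the furan `Cl[c:9]1o[cH:1][cH:8][cH:7]1` to the alkene `O=C[C:5](F)=[CH2:2]`. Within the drawn structures, C9-C7 drops to a single bond, C8-C1 drops to a single bond and C5-C2 drops to a single bond, while C7-C8 rises to a double bond. The product is `O=C[C@:5]1(F)[C@@:9]2(Cl)O[C@H:1]([CH:8]=[CH:7]2)[CH2:2]1`, a bicycle with an oxygen bridge. C9 carries the chlorine and C5 carries the fluorine and the aldehyde group, so the new C9-C5 bond links two carbons without hydrogen.

What shape does the saddle point have? The reacting atoms form a ring of six atoms, and the arrangement is endo, with the alkene partner s-cis.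

How high is the climb, and in which kind of energy is it quoted? A convention has to come ahead of any value: barriers are counted from the separated molecules; unless something else is named they are given in electronic energy, in the gas phase, at ωB97M-V/def2-TZVP//B3LYP-D3(BJ)/def2-SVP. On that footing the saddle point stands at a barrier of 19.1 kcal/mol in electronic energy above the separated molecules at ωB97M-V/def2-TZVP//B3LYP-D3(BJ)/def2-SVP in the gas phase.

What does the motion of the nuclei add? Zero-point energy is the vibrational energy that a molecule keeps even in its lowest vibrational state. With this term included, the calculation gives a barrier of 20.2 kcal/mol in electronic energy with zero-point energy above the separated molecules at ωB97M-V/def2-TZVP//B3LYP-D3(BJ)/def2-SVP in the gas phase.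

What does the thermal correction to enthalpy do? In the frequency calculation, going from electronic energy to enthalpy at B3LYP-D3(BJ)/def2-SVP in the gas phase moves the barrier, counted from the separated molecules, by 0.7 kcal/mol, which counts as about the same. The step then has a barrier of 19.7 kcal/mol in enthalpy above the separated molecules at ωB97M-V/def2-TZVP//B3LYP-D3(BJ)/def2-SVP in the gas phase.

How does the picture look in free energy? Here going from electronic energy to free energy (harmonic, 1 atm) at B3LYP-D3(BJ)/def2-SVP in the gas phase raises the barrier, counted from the separated molecules, by 14.2 kcal/mol. The same saddle point now carries a barrier of 33.2 kcal/mol in free energy (harmonic, 1 atm) above the separated molecules at ωB97M-V/def2-TZVP//B3LYP-D3(BJ)/def2-SVP in the gas phase.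

Which standard state is meant? At the other standard state the computed value is a barrier of 31.3 kcal/mol in free energy (harmonic, 1 M) above the separated molecules at ωB97M-V/def2-TZVP//B3LYP-D3(BJ)/def2-SVP in the gas phase.

How are the low modes treated? With the alternative treatment, going from electronic energy to free energy (low modes after Grimme, 1 atm) at B3LYP-D3(BJ)/def2-SVP in the gas phase raises the barrier, counted from the separated molecules, by 14.7 kcal/mol. Under that treatment the calculation finds a barrier of 31.8 kcal/mol in free energy (low modes after Grimme, 1 M) above the separated molecules at ωB97M-V/def2-TZVP//B3LYP-D3(BJ)/def2-SVP in the gas phase. Under the same treatment the remaining standard state yields a barrier of 33.7 kcal/mol in free energy (low modes after Grimme, 1 atm) above the separated molecules at ωB97M-V/def2-TZVP//B3LYP-D3(BJ)/def2-SVP in the gas phase.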